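The path begins at its reactant end, where the atoms still stand as in the open-chain diazo compound, and the step as drawn is `COC(=O)[C:4](/[CH:3]=[CH:5]/CC(C)C)=[N+:9]=[N-:7]>>COC(=O)[C:4]1=[CH:3][C@H:5](CC(C)C)[N:7]=[N:9]1`. The step drawn here, read from left to right, is a 1,5-electrocyclisation of a vinyldiazo compound to a 3H-pyrazole.

On the left stands a single molecule, `COC(=O)[C:4](/[CH:3]=[CH:5]/CC(C)C)=[N+:9]=[N-:7]`, and everything that happens occurs inside it. Its reacting atoms form an unbranched chain of five: C5, C3, C4, N9 and N7. C5 and C3 are joined by a carbon-carbon double bond, drawn with C4 and the isobutyl group trans across it, and each of these two carbons carries one hydrogen. C3 is joined to C4 by a single bond. C4 carries no hydrogen; it bears the methyl ester group, attached through the carbonyl carbon, and it is doubly bonded to N9, which in turn is doubly bonded to the terminal nitrogen N7. The formal charges sit on these two nitrogens, positive on N9 and negative on N7. At the other end of the chain, C5 bears the isobutyl group through its methylene carbon. The ester group therefore stands on the atom at the centre of the chain, next to both C3 and N9, and the alkyl group stands on the carbon at its end.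

On the right stands `COC(=O)[C:4]1=[CH:3][C@H:5](CC(C)C)[N:7]=[N:9]1`. Here the chain has closed: C5-N7 forms between its two ends, and the product is a five-membered ring of C4, C3, C5, N7 and N9, with no formal charge on any atom. C3-C4 rises to a double bond, and C5-C3 and C4-N9 drop to single bonds, so the carbon-carbon double bond of the ring stands on the carbon that bears the ester group. C5 is now a ring carbon with four different neighbours, namely one hydrogen, the isobutyl group, C3 and N7, and it is drawn as a stereocentre. N9-N7 is drawn as a double bond in both structures, and N9 remains attached to C4. The drawings fix the two ends of the path; the points between them belong to the calculation.

At B3LYP-D3(BJ)/def2-SVP in the gas phase: electronic energies, counted from the minimum at the reactant end of the path; a bond's progress is the share made of its change in Wiberg bond order between the path's two ends. This step's barrier is 27.9 kcal/mol and its reaction energy +1.8 kcal/mol. The saddle point in numbers: C5-N7 2.15 Å (bond order 0.47). 43%: so far the forming bond has come at the saddle point; over 58 steps of the class, computed alike, the median is 41%, and the middle eight tenths run from 38% to 43%: this step lies at the upper edge of that span, within a point of its end. Up to a reaction energy of -2.4 kcal/mol, their median, these steps make up the half with the lower reaction energies, with saddle points at a median of 40%; the other half at 42%: in this class the bonds have come less far at the saddle points of the steps with the lower reaction energies; this step is of the half with the higher reaction energies. Three classes computed alike, in the order of their median reaction energies, each with that median and with the median of how far the bonds have come at its saddle points: 158 steps of the kind a 1,3-dipolar cycloaddition of an azimine to an alkyne: -51.5 kcal/mol, 30%; 2,117 steps of the kind a Claisen-type [3,3]-sigmatropic rearrangement of an allyl vinyl or allyl aryl ether, sulfide or amine: -16.3 kcal/mol, 44%; this step's own class, 58 steps: -2.4 kcal/mol, 41%. On a next step of this step's class allow for 3 points to either side of the class's median: eight of ten or more of its steps lie within that; less far the lower that next step's reaction energy. On the same geometries the more reliable ωB97M-V/def2-TZVP gives this step a reaction energy of -5.4 kcal/mol. In electronic energy the path therefore ends below its start, not above. At ωB97M-V/def2-TZVP the median reaction energy for this step's class would be about -9 kcal/mol in place of -2.4 kcal/mol.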